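Which bonds change in this step, and how high is its barrier? The reactant `CCOC(=O)[C:4](=[CH2:3])[CH2:1][S@:2](C)=[O:6]` carries an ethyl ester group on C4, and C4 is doubly bonded to the methylene end C3 and singly bonded to the methylene carbon C1. C1 bears S2, a stereocentre as drawn, and S2 carries a methyl group and the doubly bonded oxygen O6. The product is `CCOC(=O)[C:4]([CH2:3][O:6][S:2]C)=[CH2:1]`, a sulfenate ester. As drawn, from left to right, this step is a [2,3]-sigmatropic rearrangement of an allylic sulfoxide or selenoxide (the Mislow-Evans type). C3-O6 forms, and it joins the methylene end C3 to the oxygen on sulfur. C1-S2 breaks, and S2 is then bonded to its methyl group and O6 alone. C4-C1 rises to a double bond, and C1 becomes the methylene end of the product. C3-C4 drops to a single bond. S2-O6 drops to a single bond as well, and O6 stands between C3 and S2 in the product. At the saddle point the reacting atoms form a ring of five atoms. The barriers told here are electronic energies, all at B3LYP-D3(BJ)/def2-SVP; a solvent model enters by single points alone, on the geometries optimised in the gas phase; barriers are heights above the reactant at its lowest located minimum. This step's barrier is 12.5 kcal/mol in the gas phase and 14.6 kcal/mol in a conductor-like polarizable continuum model of acetonitrile; that makes a shift of +2.1 kcal/mol. Taking the 157 counted steps of the class together, a median shift of +2.8 kcal/mol is found, and a span of +1.9 kcal/mol to +3.4 kcal/mol for eight of ten; this step is one of the counted; it lies within that span. With a further step of the class in view, add 2.8 kcal/mol to its barrier in the gas phase to estimate the one in the conductor-like model of acetonitrile, in most cases within 0.9 kcal/mol, the span's greatest distance from the median; the margin is on the shift alone, not on how true the continuum model is. On the present step 12.5 kcal/mol plus 2.8 kcal/mol comes out at 15.3 kcal/mol; the calculation in the conductor-like model of acetonitrile gives 14.6 kcal/mol, and that leaves 0.7 kcal/mol, inside the margin; had nothing been added, 2.1 kcal/mol would lie between the two.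

How often such an estimate holds was counted on some computed cases of the class; for further cases it may hold less often.

Oxidised sulfur needs a larger basis than def2-SVP. With the geometries unchanged, a better level, ωB97M-V/def2-TZVP, gives this step a gas-phase barrier of 23.7 kcal/mol.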